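How high is the barrier for this tetrazole to give off dinitrogen, and how close did a forecast from the drawing alone come?

Let us begin with what the forecaster had to work with. It was shown the structures, the bonds that change and what was asked, and it was shown no number of the calculation. Here is the drawing: `C[n:2]1[n:6][n:5][c:3](-c2ccc(-c3ccc(Cl)cc3)o2)[n:9]1>>C[N-:2][N+:9]#[C:3]c1ccc(-c2ccc(Cl)cc2)o1.[N:6]#[N:5]`. As drawn, from left to right, this step is a loss of dinitrogen from a 2,5-disubstituted tetrazole to a nitrile imine.

Read the drawing slowly. The ring has five atoms: going round, C3, N5, N6, N2 and N9, and N9 joins C3 again. A methyl group sits on N2. C3 carries a furan ring, which in turn carries a chlorophenyl group. The bonds C3-N5 and N2-N6 break, so N5 and N6 leave as dinitrogen. What stays behind is an open chain: C3 is drawn with a triple bond to N9, N9 is bound to N2, the formal positive charge sits on N9, and the formal negative charge sits on N2.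

Now follow the forecaster's thinking. The forecaster reasoned that much of the barrier would come from destroying the delocalization of the ring. It expected the triple bond of dinitrogen and the conjugation of the open chain to pay that cost back only later. The furan ring and its chlorophenyl group should lower the barrier somewhat through conjugation with the new chain. The methyl group on N2 would help the anionic end only weakly. The forecaster judged the step to be uphill, and it expected a late transition state with both breaking bonds stretched. From this the forecaster inferred a figure for the barrier and a length for each of the two breaking bonds.

Let us turn to the calculation. The transition state has a single imaginary frequency of 429i cm-1. Of the stretching of the two breaking bonds in the imaginary mode, C3-N5 makes up 77%. Along the path the bonds change in one stage.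

Take the carbon side of the ring. In the calculation the ring starts with C3-N5 measuring 1.36 Å at the reactant end of the path and reaches C3-N5 measuring 1.81 Å at the transition state. The forecast of 2.20 Å for C3-N5 is 0.39 Å longer than the calculated value.

The nitrogen side comes next. The optimised structures have N2-N6 measuring 1.33 Å at the reactant end of the path and N2-N6 measuring 2.10 Å at the transition state. For this bond, the forecast of 2.00 Å for N2-N6 is 0.10 Å shorter than the calculated value and counts as a hit.

Now for the energies. The level is ωB97M-V/def2-TZVP//B3LYP-D3(BJ)/def2-SVP in the gas phase and the energies are given in electronic energy with zero-point energy, unless something else is named; a barrier is counted from the minimum at the reactant end of the path. The step carries a 19.1 kcal/mol reaction energy in electronic energy with zero-point energy between the minima at the two ends of the path at ωB97M-V/def2-TZVP//B3LYP-D3(BJ)/def2-SVP in the gas phase. The climb comes out as a 47.8 kcal/mol barrier in electronic energy with zero-point energy above the minimum at the reactant end of the path at ωB97M-V/def2-TZVP//B3LYP-D3(BJ)/def2-SVP in the gas phase. The blind forecast of 40.0 kcal/mol for the barrier in electronic energy with zero-point energy above the minimum at the reactant end of the path at ωB97M-V/def2-TZVP//B3LYP-D3(BJ)/def2-SVP in the gas phase lies 7.8 kcal/mol under the calculated value.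

The last question is where on the path the transition state stands. The charges are IAO charges and the bond orders are of Wiberg's kind, in the IAO basis, at B3LYP-D3(BJ)/def2-SVP. The two breaking bonds show a bond order of 0.53 for C3-N5 at the transition state and a bond order of 0.36 for N2-N6. Elsewhere in the ring the calculation has a bond order of 1.81 for C3-N9, a bond order of 2.49 for N6-N5 and a bond order of 1.43 for N9-N2. The methylated nitrogen appears as N2 with a charge of 0.15 e at the reactant end of the path and N2 with a charge of -0.15 e at the transition state. Within the departing pair, the charges place N5 with a charge of -0.22 e at the reactant end of the path and N5 with a charge of -0.07 e at the transition state. C3-N5 has made 60% of its change in bond order, and N2-N6 has made 72% of its change in bond order. The two breaking bonds have made 66% of their change in bond order on average, with a synchronicity of 0.91 at the transition state. The blind forecast that the transition state would be late holds: the transition state is late.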